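In `C/[N:3]=[C:1](\c1ccc(Cl)cc1)[O:5][C:7](C)=O>>C[N:3]([C:1](c1ccc(Cl)cc1)=[O:5])[C:7](C)=O`, the bond to be made is N3-C7 and the bond to be broken is O5-C7. As drawn, from left to right, this step is a Mumm rearrangement. The reactant is an open-chain isoimide. C1 carries three partners: the para-chlorophenyl group, O5 through a single bond and N3 through a double bond. N3 bears a methyl group and has no bond to C7 in the reactant. O5 links C1 to C7, the carbonyl carbon of an acetyl group, and C7 carries its own methyl group and a doubly bonded oxygen. The double bond between C1 and N3 is drawn with the methyl group on N3 trans to O5 and cis to the aryl ring. O5 and N3 are both attached to C1, so C7 passes between two atoms that share a neighbour: the acetyl group leaves oxygen and arrives on nitrogen. C1 keeps its bonds to the aryl ring, to O5 and to N3, but two of these change their order. C1-O5 rises to a double bond, and C1-N3 drops to a single bond in the same step. No bond to hydrogen changes, and the aryl ring, its chlorine and the two methyl groups take part in none of the bond changes. Both molecules are neutral and share one molecular formula. The product is an imide: N3 now bears three carbon substituents, namely the methyl group, C1 and C7, and C1 and C7 are each the carbon of a carbonyl group. Barriers from the reactant at its lowest located minimum, in electronic energy, in the gas phase, on geometries optimised at B3LYP-D3(BJ)/def2-SVP. From B3LYP/def2-SVP to B3LYP-D3(BJ)/def2-SVP this step's barrier goes from 16.9 kcal/mol to 17.2 kcal/mol: by +0.3 kcal/mol. The 110 steps of its class computed alike show -1.0 kcal/mol in the median for that change, eight of ten between -2.0 kcal/mol and +0.3 kcal/mol: this step lies at the upper edge of that span. What to allow for on a next step of this class computed alike: 1.3 kcal/mol around the barrier at B3LYP/def2-SVP with the class's median added, as in eight of ten or more of these steps. For this step too the sum came within the allowance: 15.9 kcal/mol, 1.3 kcal/mol from its barrier at B3LYP-D3(BJ)/def2-SVP; taken as it is, the barrier at B3LYP/def2-SVP misses that at B3LYP-D3(BJ)/def2-SVP by 0.3 kcal/mol; this step is itself among the 110 steps counted.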